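Begin with the drawing, and ask only what it shows: `C/[N:6]=[N+:2](\C)[N-:7]c1cccc(F)c1.Cl[C:8]#[CH:4]>>C[N:6]1[N:2](C)[N:7](c2cccc(F)c2)[CH:4]=[C:8]1Cl`. N6 carries a methyl group, the central N2 carries another methyl group, and N7 carries a phenyl ring with fluorine meta to the attachment point. On the alkyne, C8 bears chlorine and C4 bears hydrogen. Two bonds form, N6-C8 and N7-C4, and a ring of five atoms closes. The step drawn here, read from left to right, is a 1,3-dipolar cycloaddition of an azimine to an alkyne.

What has to be known now? How high is the barrier, and which of several possible figures deserves that name? Which kind of energy is meant, which level, which medium?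

Throughout, energies are given in electronic energy at ωB97M-V/def2-TZVP//B3LYP-D3(BJ)/def2-SVP in the gas phase, unless something else is named, and a barrier is counted from the separated molecules. The plain starting figure is a 12.7 kcal/mol barrier in electronic energy above the separated molecules at ωB97M-V/def2-TZVP//B3LYP-D3(BJ)/def2-SVP in the gas phase.

Is a bare electronic energy enough to quote? Next comes a 13.5 kcal/mol barrier in electronic energy with zero-point energy above the separated molecules at ωB97M-V/def2-TZVP//B3LYP-D3(BJ)/def2-SVP in the gas phase. What does the enthalpy say? The same saddle point carries a 13.0 kcal/mol barrier in enthalpy above the separated molecules at ωB97M-V/def2-TZVP//B3LYP-D3(BJ)/def2-SVP in the gas phase. And the free energy? Here two further choices have to be stated before any figure means anything. One choice of both yields a 24.7 kcal/mol barrier in free energy (harmonic, 1 atm) above the separated molecules at ωB97M-V/def2-TZVP//B3LYP-D3(BJ)/def2-SVP in the gas phase. Are the low modes a concern? Their other treatment yields a 25.2 kcal/mol barrier in free energy (low modes after Grimme, 1 atm) above the separated molecules at ωB97M-V/def2-TZVP//B3LYP-D3(BJ)/def2-SVP in the gas phase. The standard state is the reference condition, a fixed pressure or a fixed concentration, at which every species is taken to be present when a free energy is quoted, and for dissolved molecules it is a fixed concentration. That reference gives a 22.9 kcal/mol barrier in free energy (harmonic, 1 M) above the separated molecules at ωB97M-V/def2-TZVP//B3LYP-D3(BJ)/def2-SVP in the gas phase. With both choices changed, the step shows a 23.3 kcal/mol barrier in free energy (low modes after Grimme, 1 M) above the separated molecules at ωB97M-V/def2-TZVP//B3LYP-D3(BJ)/def2-SVP in the gas phase.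

Does all this rest on one level of theory? The barrier in electronic energy above the separated molecules in the gas phase, always with the saddle point and the minima on both sides as optimised at B3LYP-D3(BJ)/def2-SVP, comes to 7.5 kcal/mol at B3LYP-D3(BJ)/def2-SVP, 6.8 kcal/mol at PBE0-D3(BJ)/def2-SVP, 12.9 kcal/mol at ωB97X-D/6-311+G(d,p) and 12.7 kcal/mol at ωB97M-V/def2-TZVP. And how far does each sit from the level of the geometries? Going from B3LYP-D3(BJ)/def2-SVP to PBE0-D3(BJ)/def2-SVP//B3LYP-D3(BJ)/def2-SVP, in electronic energy in the gas phase, moves the barrier, counted from the separated molecules, by 0.7 kcal/mol, which counts as about the same. Beside that, going from B3LYP-D3(BJ)/def2-SVP to ωB97X-D/6-311+G(d,p)//B3LYP-D3(BJ)/def2-SVP, in electronic energy in the gas phase, raises the barrier, counted from the separated molecules, by 5.4 kcal/mol.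

Last, the surrounding medium: does a continuum around the molecules change the count? Going from the gas phase to a conductor-like polarizable continuum model of toluene at B3LYP-D3(BJ)/def2-SVP, in electronic energy, raises the barrier, counted from the separated molecules, by 1.8 kcal/mol. With the other model, going from the gas phase to the SMD (solvation model based on density) continuum model of toluene at B3LYP-D3(BJ)/def2-SVP, in electronic energy, moves the barrier, counted from the separated molecules, by 0.4 kcal/mol, which counts as about the same. For the second solvent, going from the gas phase to a conductor-like polarizable continuum model of acetonitrile at B3LYP-D3(BJ)/def2-SVP, in electronic energy, raises the barrier, counted from the separated molecules, by 3.3 kcal/mol. Its companion result is that going from the gas phase to the SMD (solvation model based on density) continuum model of acetonitrile at B3LYP-D3(BJ)/def2-SVP, in electronic energy, raises the barrier, counted from the separated molecules, by 1.8 kcal/mol.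

Where does the step lead? The path has a reaction energy in electronic energy between the minima at the two ends of the path at B3LYP-D3(BJ)/def2-SVP in the gas phase that comes to -59.1 kcal/mol. The step shows a reaction energy in electronic energy between the minima at the two ends of the path at ωB97M-V/def2-TZVP//B3LYP-D3(BJ)/def2-SVP in the gas phase that comes to -60.7 kcal/mol.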